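`C[S@:8]([CH2:2][C:4](c1ccco1)=[CH2:7])=[O:6]`

Let me look at what is drawn. S8 carries a methyl group and O6, and it is bonded to the methylene C2. C2 is bonded to C4. C4 bears a furyl ring and the terminal methylene C7. I write the step out: `C[S@:8]([CH2:2][C:4](c1ccco1)=[CH2:7])=[O:6]>>C[S:8][O:6][CH2:7][C:4](c1ccco1)=[CH2:2]`.

As drawn, from left to right, this step is a [2,3]-sigmatropic rearrangement of an allylic sulfoxide or selenoxide (the Mislow-Evans type).

I read the changes off the drawing and commit to them. The C7-O6 bond forms and the C2-S8 bond breaks. C4-C2 rises to a double bond. C7-C4 drops to a single bond, and so does S8-O6. S8, C2, C4, C7 and O6 make up the ring of five atoms at the transition state.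

What should this cost? The forecaster reasoned, mistakenly, that the furyl ring would spread the allylic character at the transition state; the ring sits on C4, the middle carbon of the allyl unit, so charge or radical character on the end carbons cannot spread into it. On that premise, the forecaster expected the ring to take a little off the barrier. It thought bond reorganization would set the height of the barrier. And the other end? The forecaster expected the polarized sulfur-oxygen unit of the reactant to be well stabilized. It reasoned that the single sulfur-oxygen bond of the product would be weaker, and that the new carbon-oxygen bond would only partly repay the losses. The forecaster concluded that the step would run uphill.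

Now I need an energy. Barriers are counted from the reactant at its lowest located minimum; unless something else is named they are given in electronic energy, in the gas phase, at ωB97M-V/def2-TZVP//B3LYP-D3(BJ)/def2-SVP. The calculation gives a 25.6 kcal/mol barrier in electronic energy above the reactant at its lowest located minimum at ωB97M-V/def2-TZVP//B3LYP-D3(BJ)/def2-SVP in the gas phase. The blind forecast of 22.0 kcal/mol for the barrier in electronic energy above the reactant at its lowest located minimum at ωB97M-V/def2-TZVP//B3LYP-D3(BJ)/def2-SVP in the gas phase was 3.6 kcal/mol too low.

Where do I start the count? This is one molecule, so I look at the end of the path itself. I get a 25.6 kcal/mol barrier in electronic energy above the minimum at the reactant end of the path at ωB97M-V/def2-TZVP//B3LYP-D3(BJ)/def2-SVP in the gas phase.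

Next I keep the geometries and change the level. On the geometries optimised at B3LYP-D3(BJ)/def2-SVP, the saddle point's and those of the minima on both sides, the barrier in electronic energy above the reactant at its lowest located minimum in the gas phase comes to 13.8 kcal/mol at B3LYP-D3(BJ)/def2-SVP, 24.9 kcal/mol at M06-2X/def2-TZVP, 19.4 kcal/mol at ωB97X-D/def2-SVP, 26.4 kcal/mol at ωB97X-D/def2-TZVP and 25.6 kcal/mol at ωB97M-V/def2-TZVP. I take the shifts one at a time, starting with a new functional. Set against B3LYP-D3(BJ)/def2-SVP, ωB97X-D/def2-SVP//B3LYP-D3(BJ)/def2-SVP raises the barrier, counted from the reactant at its lowest located minimum, by 5.6 kcal/mol, both in electronic energy in the gas phase. Next I widen the basis set. Set against B3LYP-D3(BJ)/def2-SVP, ωB97X-D/def2-TZVP//B3LYP-D3(BJ)/def2-SVP raises the barrier, counted from the reactant at its lowest located minimum, by 12.6 kcal/mol, both in electronic energy in the gas phase. Then I change the functional again. Set against B3LYP-D3(BJ)/def2-SVP, M06-2X/def2-TZVP//B3LYP-D3(BJ)/def2-SVP raises the barrier, counted from the reactant at its lowest located minimum, by 11.1 kcal/mol, both in electronic energy in the gas phase.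

Where does the step lead? The path shows a reaction energy of -0.2 kcal/mol in electronic energy between the minima at the two ends of the path at ωB97M-V/def2-TZVP//B3LYP-D3(BJ)/def2-SVP in the gas phase. The step also has a reaction energy of -10.7 kcal/mol in electronic energy between the minima at the two ends of the path at B3LYP-D3(BJ)/def2-SVP in the gas phase. The calculation finds a reaction energy of -0.2 kcal/mol in electronic energy between the separate, relaxed molecules of the two sides at ωB97M-V/def2-TZVP//B3LYP-D3(BJ)/def2-SVP in the gas phase. The blind forecast of 5.0 kcal/mol for the reaction energy in electronic energy between the separate, relaxed molecules of the two sides at ωB97M-V/def2-TZVP//B3LYP-D3(BJ)/def2-SVP in the gas phase was 5.2 kcal/mol too high. By experiment, the equilibrium between an allylic sulfoxide and its sulfenate usually lies on the side of the sulfoxide.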